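How far has the breaking bond come at the saddle point of the step `C[C:1]1=[CH:3][C:8](=O)[C@:2]1(C)c1ccco1>>C/[C:1]([CH:3]=[C:8]=O)=[C:2](\C)c1ccco1`, and where does that place this step among others of its class?

One bond has to break, C8-C2, and no new connection between two atoms appears anywhere in the step. Three further bonds change as drawn. C8-C3 rises to a double bond. C1-C2 rises to a double bond. C3-C1 drops to a single bond.

As drawn, from left to right, this step is an electrocyclic ring opening of a cyclobutenone to a vinylketene.

The reactant is a four-membered ring ketone with one carbon-carbon double bond in the ring. Read round that ring, the atoms are C1, C3, C8 and C2: C1 is doubly bonded to C3, C3 is joined to C8, C8 is joined to C2, and C2 closes back onto C1. C8 is the carbonyl carbon, and its oxygen stays on it through the step. C3 carries one hydrogen, and C1 carries a methyl group. C2 is a quaternary carbon and the one stereocentre of the reactant as drawn. Its four bonds go to C1, to C8, to a methyl group and to a furan ring, which is attached through the ring carbon next to the furan oxygen.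

The breaking bond therefore joins the carbonyl carbon to the carbon that bears the methyl group and the furan ring. The neighbouring ring carbon C1 bears the second methyl group.

The product is an open chain. At one end stands the ketene unit, in which C8 is doubly bonded to both C3 and the oxygen. C3 keeps its hydrogen and is joined by a single bond to C1. C1 keeps its methyl group and is doubly bonded to C2. C2 keeps its methyl group and the furan ring, and as drawn it is now an alkene carbon. The furan ring stands on C2 on both sides of the arrow, drawn the same in reactant and product.

At B3LYP-D3(BJ)/def2-SVP in the gas phase: electronic energies, counted from the minimum at the reactant end of the path; a bond's progress is the share made of its change in Wiberg bond order between the path's two ends. This step's barrier is 25.9 kcal/mol and its reaction energy -1.9 kcal/mol. The saddle point has C8-C2 at 2.17 Å (bond order 0.35). 63%: so far the breaking bond has come at the saddle point; over 632 steps of the class, computed alike, the median is 59%, and the middle eight tenths run from 56% to 63%: this step lies at the upper edge of that span. Of these steps the half with a reaction energy of -1.5 kcal/mol or under has its saddle points at a median of 58%, the other half at 60%: in this class the bonds have come less far at the saddle points of the steps with the lower reaction energies; this step is of the half with the lower reaction energies. Over 87 classes computed alike the classes' saddle points lie at a median of 27% in the most downhill third of the classes, by their median reaction energies (-107.9 kcal/mol to -31.5 kcal/mol), of 39% in the middle third and of 51% in the third at the uphill end (-9.5 kcal/mol to +39.7 kcal/mol); this step's class, at -1.5 kcal/mol, stands in the last third; for related steps textbooks know this direction, the more downhill the earlier the saddle point, as the Hammond postulate. On the same geometries the more reliable ωB97M-V/def2-TZVP gives this step a reaction energy of +3.7 kcal/mol. In electronic energy the path therefore ends above its start, not below. ωB97M-V/def2-TZVP also gives this step a barrier of 30.4 kcal/mol, though there it is not clearly the better level. At ωB97M-V/def2-TZVP the median reaction energy for this step's class would be about 0 kcal/mol in place of -1.5 kcal/mol.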